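At the reactant end of the path no bond has started to change yet, and the molecule is still the left side of `CC(=O)OC[C:8]1=[CH:5][CH:9]=[CH:6][C@:3]1(C)[CH:2]=O>>CC(=O)OC[C:8]1=[C:3](C)[C@@H:6]([CH:2]=O)[CH:9]=[CH:5]1`. The step drawn here, read from left to right, is a [1,5]-sigmatropic shift of an acyl group around a cyclopentadiene ring. The reactant, `CC(=O)OC[C:8]1=[CH:5][CH:9]=[CH:6][C@:3]1(C)[CH:2]=O`, has a five-membered carbon ring, which runs C3, C8, C5, C9, C6 and back to C3. Two double bonds lie in this ring, C5-C8 and C6-C9, and the single bond C9-C5 joins them. C3 is the one ring atom that carries no ring double bond. It holds four carbon neighbours: the ring atoms C6 and C8, a methyl group, and C2, the carbon of a formyl group. C2 carries one hydrogen and a double bond to oxygen. C5, C9 and C6 each carry one hydrogen. C8 carries a methylene group, and that methylene group is bonded to the oxygen of an acetate ester. The product, `CC(=O)OC[C:8]1=[C:3](C)[C@@H:6]([CH:2]=O)[CH:9]=[CH:5]1`, has the same ring atoms with a new arrangement of substituents. C6 now holds the formyl group beside its hydrogen, and C3 holds the methyl group alone. Reading the two structures against each other gives the changes. C2-C6 forms and C2-C3 breaks, so the formyl group passes from C3 to its ring neighbour C6. Around the ring, C3-C8 rises to a double bond and C9-C5 rises to a double bond, while C6-C9 drops to a single bond and C5-C8 drops to a single bond. One bond forms, one bond breaks, and four ring bonds change their order in this step. C6 thereby becomes the ring atom that carries no ring double bond, and it is a stereocentre in the product as drawn, just as C3 is in the reactant. The methyl group stays on C3, the methylene group with its ester stays on C8, and the formyl group keeps its carbon-oxygen double bond. At B3LYP-D3(BJ)/def2-SVP in the gas phase: electronic energies, counted from the minimum at the reactant end of the path; a bond's progress is the share made of its change in Wiberg bond order between the path's two ends. This step's barrier is 14.5 kcal/mol and its reaction energy +1.1 kcal/mol. At the saddle point C2-C6 measures 1.86 Å (bond order 0.46) and C2-C3 measures 1.87 Å (bond order 0.44). 50%: so far, on the mean, the two forming and breaking bonds have come at the saddle point; over 97 steps of the class, computed alike, the median is 50%, and the middle eight tenths run from 48% to 52%: this step lies inside that span. Halved at the median of their reaction energies, -1.7 kcal/mol, these steps show a median of 49% at the saddle points of the half with the lower reaction energies and of 50% in the other half: within a point of each other: in this class the two halves do not part; this step is of the half with the higher reaction energies. Beside two other classes computed alike, from the most downhill on, each with its median reaction energy and the median of how far the bonds have come at its saddle points: a 1,3-dipolar cycloaddition of a nitrile oxide to an alkyne, 120 steps: -76.2 kcal/mol, 18%; a hetero-Diels-Alder reaction of a heterodiene with an alkene, 153 steps: -28.7 kcal/mol, 36%; this step's class, 97 steps: -1.7 kcal/mol, 50%. In this step's class the bonds have come within 2 points of the class's median in eight of ten or more of the steps: so much to allow for on a next step of the class.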